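`CCC[CH2:7][OH:3].N#CC[N:5]=[CH2:9]`

Let us start with what the drawing gives us. C7 carries a propyl chain, O3 and H7, and O3 carries H3. N5 is joined by a double bond to C9, a methylene end, and on its other side N5 has a carbon bearing the cyano group. The step as drawn is `CCC[CH2:7][OH:3].N#CC[N:5]=[CH2:9]>>CCC[CH:7]=[O:3].N#CC[NH:5][CH3:9]`.

The step drawn here, read from left to right, is an uncatalysed transfer of two hydrogens from an alcohol to an imine.

Now we read off the bonds. Two bonds form, H7-C9 and H3-N5. Two bonds break, H7-C7 and O3-H3. C7-O3 rises to a double bond and C9-N5 drops to a single bond. On the right, N5 holds the former H3, and C9 has become a methyl group carrying the former H7.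

The saddle point and the minima on both sides were optimised at B3LYP-D3(BJ)/def2-SVP, and each of the other levels on our board is a single point on those geometries. So we have two open questions. How high does this saddle point stand at each level? And how far apart do the two sides of the arrow lie at each level?

Before any number goes up, a convention: unless the sentence names something else, read every energy as electronic energy at B3LYP-D3(BJ)/def2-SVP in the gas phase and every barrier as measured from the separated molecules.

We write the shifts down before the barriers, beginning with the name that shares its functional with the geometry's own level. Set against B3LYP-D3(BJ)/def2-SVP, B3LYP/6-31G(d)//B3LYP-D3(BJ)/def2-SVP raises the barrier, counted from the separated molecules, by 8.8 kcal/mol (this shift includes the effect of dropping the dispersion correction); both barriers are in electronic energy in the gas phase. On the next line of the board, set against B3LYP-D3(BJ)/def2-SVP, ωB97X-D/6-311+G(d,p)//B3LYP-D3(BJ)/def2-SVP raises the barrier, counted from the separated molecules, by 8.0 kcal/mol; both barriers are in electronic energy in the gas phase. On the line below it, set against B3LYP-D3(BJ)/def2-SVP, ωB97M-V/def2-TZVP//B3LYP-D3(BJ)/def2-SVP raises the barrier, counted from the separated molecules, by 10.4 kcal/mol; both barriers are in electronic energy in the gas phase.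

Now the barriers themselves, starting from the level of the optimisation. For this saddle point the calculation gives a barrier of 17.2 kcal/mol in electronic energy above the separated molecules at B3LYP-D3(BJ)/def2-SVP in the gas phase. The next entry on the board is a barrier of 26.0 kcal/mol in electronic energy above the separated molecules at B3LYP/6-31G(d)//B3LYP-D3(BJ)/def2-SVP in the gas phase. Beneath it we write a barrier of 25.2 kcal/mol in electronic energy above the separated molecules at ωB97X-D/6-311+G(d,p)//B3LYP-D3(BJ)/def2-SVP in the gas phase. The last entry for the saddle point is a barrier of 27.6 kcal/mol in electronic energy above the separated molecules at ωB97M-V/def2-TZVP//B3LYP-D3(BJ)/def2-SVP in the gas phase.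

That leaves the second question, the two sides of the arrow, in the same order of levels. The computed step has a -12.6 kcal/mol reaction energy in electronic energy between the separate, relaxed molecules of the two sides at B3LYP-D3(BJ)/def2-SVP in the gas phase. The next entry is a -13.2 kcal/mol reaction energy in electronic energy between the separate, relaxed molecules of the two sides at B3LYP/6-31G(d)//B3LYP-D3(BJ)/def2-SVP in the gas phase. Beneath it stands a -11.7 kcal/mol reaction energy in electronic energy between the separate, relaxed molecules of the two sides at ωB97X-D/6-311+G(d,p)//B3LYP-D3(BJ)/def2-SVP in the gas phase. The board closes with a -10.5 kcal/mol reaction energy in electronic energy between the separate, relaxed molecules of the two sides at ωB97M-V/def2-TZVP//B3LYP-D3(BJ)/def2-SVP in the gas phase.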